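`C[C:3]1=[C:8](F)[CH2:4][C:9](=O)[O:6][CH2:7]1>>C[C:3]([C:8](F)=[CH2:4])=[CH2:7].O=[C:9]=[O:6]`

`CC(=O)O[C:8]1=[C:3](C)[CH2:7][O:6][C:9](=O)[CH2:4]1>>CC(=O)O[C:8]([C:3](C)=[CH2:7])=[CH2:4].O=[C:9]=[O:6]`

One class holds both reactions shown: taken from left to right as drawn, either one is a retro-hetero-Diels-Alder loss of carbon dioxide from a 3,6-dihydro-2-pyranone to a diene.

Both reactions change the same six atoms. The left-hand side of each is one molecule, a six-membered ring with an ester link built into it and a double bond between C3 and C8; going round the ring, the atoms are C3, C8, C4, C9, O6 and C7. The right-hand side of each is two molecules, an open-chain diene and carbon dioxide. Two bonds break, C4-C9 and C7-O6, and the ring is gone. C9 and O6 end up in the carbon dioxide, where O6-C9 rises to a double bond. In the diene, C4-C8 rises to a double bond, C3-C7 rises to a double bond, and C8-C3 drops to a single bond.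

The one group that changes is the one on C8: a fluorine atom in the fluoro member, and an acetoxy group, joined through its oxygen, in the acetoxy member. On the left-hand side, this group sits on a ring carbon of the double bond, an atom whose own bonds change, and next to C4, which loses C9. On the right-hand side, it sits on the same atom, now an inner carbon of the diene, beside the methylene end C4. C7-O6 lies further off, with C3 and C7 between C8 and O6.

Either member's reaction energy is a difference between the separate, relaxed molecules of the two sides: right-hand side less left-hand side; neither the kind of energy nor the medium changes: each number is an electronic reaction energy in the gas phase; structures are not part of the comparison: reactants and products are those optimised at B3LYP-D3(BJ)/def2-SVP for both levels; a difference of 1.0 kcal/mol or less is too close to call; above that, the lower reaction energy is the more negative or less positive one.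

For the reaction energy at B3LYP-D3(BJ)/def2-SVP the calculation returns 1.7 kcal/mol for the fluoro member and 4.3 kcal/mol for the acetoxy member; the difference comes to 2.6 kcal/mol, and the lower value belongs to the fluoro member.

The fluoro member's reaction energy at B3LYP-D3(BJ)/def2-TZVP amounts to -4.3 kcal/mol, the acetoxy member's to -2.4 kcal/mol: the fluoro member is lower in reaction energy by 1.9 kcal/mol.

The difference, the acetoxy member's reaction energy less the fluoro member's, is itself a reaction energy: that of a formal exchange, the acetoxy member's reaction run forwards and the fluoro member's run backwards.

Between B3LYP-D3(BJ)/def2-SVP and B3LYP-D3(BJ)/def2-TZVP the shifts in reaction energy are -6.0 kcal/mol for the fluoro member, -6.7 kcal/mol for the acetoxy member; the difference between the two changes by 0.7 kcal/mol, from +2.6 kcal/mol to +1.9 kcal/mol.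

In this class, where 387 pairs of 306 reactions are counted, 0.3 kcal/mol is the median size of a difference's change, 6.6 kcal/mol that of a reaction energy's shift; in eight pairs out of ten the change is 0.8 kcal/mol or less; for the 285 pairs that can be ranked at B3LYP-D3(BJ)/def2-SVP, the ranking at B3LYP-D3(BJ)/def2-TZVP is the same in 259, reversed in none and too close to call in 26; this pair is part of that count.

For a pair of the class that was not counted, no correction is applied: the difference at B3LYP-D3(BJ)/def2-SVP is taken over at B3LYP-D3(BJ)/def2-TZVP, and eight times out of ten that misses by 0.8 kcal/mol or less; the lower member stays the lower in 259 of 285 pairs that can be ranked; for a single reaction energy the median shift is 6.6 kcal/mol, two times the difference's 0.3 kcal/mol or more; what is measured is the change of level, not the error of either level.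

Carried over unchanged, this pair's difference would be off by 0.7 kcal/mol, within the 0.8 kcal/mol allowed; the fluoro member stays the lower member, at B3LYP-D3(BJ)/def2-SVP and at B3LYP-D3(BJ)/def2-TZVP.

How often such an estimate holds was counted on some computed cases of the class; for further cases it may hold less often.

On the same geometries ωB97M-V/def2-TZVP gives reaction energies of +0.7 kcal/mol for the fluoro member and +2.9 kcal/mol for the acetoxy member. Whether the step for the acetoxy member is uphill or downhill therefore depends on the level.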